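The forecaster could see the two structures and the bonds that change, but it could see no number of the calculation. The step as drawn is `O=[N+]([O-])c1ccc(/[C:9]([CH3:7])=[CH:4]/[CH:2]=[O:5])cc1>>O=[N+]([O-])c1ccc([C:9](=[CH2:7])/[CH:4]=[CH:2]\[OH:5])cc1`.

What do the structures show? In the reactant, C9 carries the nitrophenyl ring and the methyl carbon C7, a double bond joins C9 to C4, a single bond joins C4 to C2, and C2 ends in the aldehyde oxygen O5. The hydrogen H7 sits on C7. In the product it sits on O5: H7-C7 breaks and H7-O5 forms. C7-C9 and C4-C2 each rise to a double bond, and C9-C4 and C2-O5 each drop to a single bond. No second molecule takes part.

The step drawn here, read from left to right, is a [1,5] sigmatropic shift of hydrogen from a methyl group, cis to the carbonyl group, to the oxygen of an enone or enal, giving a dienol.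

How high should the barrier be? The forecaster mistook the carbon-hydrogen bond of the methyl group, which is in fact allylic, for a strong, unactivated one, and reasoned that it would make the shift costly. The forecaster expected the hydrogen to be stretched far on its way to O5. The forecaster expected the nitrophenyl ring on C9 to ease the shift only modestly. From this the forecaster inferred a single figure for the barrier.

Where on the path should the transition state lie? The forecaster reasoned that the dienol would be less stable than the aldehyde and that the step would be endothermic. That should put the transition state on the product side. The carbon-hydrogen bond should be well broken there, and the oxygen-hydrogen bond should be substantially formed. The forecaster assumed one distance for H7-C7 and one for H7-O5 on that side of the path. The forecaster concluded that the transition state would be late.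

Now the climb itself. For the energies that come next, the level is ωB97M-V/def2-TZVP//B3LYP-D3(BJ)/def2-SVP in the gas phase and the energies are given in electronic energy, unless something else is named; a barrier is counted from the minimum at the reactant end of the path. Five methods can be set side by side: on the geometries optimised at B3LYP-D3(BJ)/def2-SVP, the saddle point's and those of the minima on both sides, the barrier in electronic energy above the minimum at the reactant end of the path in the gas phase comes to 27.9 kcal/mol at B3LYP-D3(BJ)/def2-SVP, 32.4 kcal/mol at M06-2X/6-31G(d), 26.1 kcal/mol at PBE0-D3(BJ)/def2-TZVP, 30.4 kcal/mol at ωB97X-D/6-311+G(d,p) and 29.8 kcal/mol at ωB97M-V/def2-TZVP. The blind forecast of 33.0 kcal/mol for the barrier in electronic energy above the minimum at the reactant end of the path at ωB97M-V/def2-TZVP//B3LYP-D3(BJ)/def2-SVP in the gas phase came out 3.2 kcal/mol too high.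

What does the step cost from one end to the other? The calculation has an 8.9 kcal/mol reaction energy in electronic energy between the minima at the two ends of the path at ωB97M-V/def2-TZVP//B3LYP-D3(BJ)/def2-SVP in the gas phase.

What does the saddle point look like? The optimised structure has a single imaginary frequency of 1785i cm-1. In that mode the motion is shared between the two bonds to the moving hydrogen: of the stretching of the two forming and breaking bonds in the imaginary mode, H7-O5 makes up 53%.

How long is the bond that breaks? The methyl group starts with H7-C7 measuring 1.10 Å at the reactant end of the path, and the saddle point has H7-C7 measuring 1.40 Å at the transition state. The forecast of 1.40 Å for H7-C7 came out exactly right, which counts as a hit.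

And the bond that forms? The dienol end has H7-O5 measuring 0.97 Å at the product end of the path, and the saddle point has H7-O5 measuring 1.24 Å at the transition state. The forecast of 1.30 Å for H7-O5 came out 0.06 Å too long, which counts as a hit.

How far have the bonds come by then? By bond order is meant the Wiberg bond order in the IAO basis, by charge the IAO charge, at B3LYP-D3(BJ)/def2-SVP. The moving hydrogen is held by a bond order of 0.42 for H7-O5 at the transition state and a bond order of 0.43 for H7-C7. Along the chain, the two bonds bound for double bonds stand at a bond order of 1.36 for C7-C9 and a bond order of 1.40 for C4-C2. The two bound for single bonds stand at a bond order of 1.35 for C9-C4 and a bond order of 1.44 for C2-O5. H7-O5 has made 51% of its change in bond order, and H7-C7 has made 55% of its change in bond order. At the transition state, H7-C7 and H7-O5 are about equally far along, with a synchronicity of 0.96 at the transition state. Along the path the bonds change in one stage. The two forming and breaking bonds have made 53% of their change in bond order on average at the transition state.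

As to the place of the saddle point on the path, the blind forecast that the transition state would be late does not hold: the transition state is central.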